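`C[C:1]1=[C:2](c2ccoc2)[CH2:9]C[CH2:8]1`

A methyl group sits on C1 and a furan ring, bound through one of its beta carbons, sits on C2 in the reaction `C[C:1]1=[C:2](c2ccoc2)[CH2:9]C[CH2:8]1>>C[C:1]1=[CH:8]C[CH:9]=[C:2]1c1ccoc1.[H][H]`. The step drawn here, read from left to right, is a loss of dihydrogen from a five-membered ring (a 1,4-elimination across the ring). The reactant `C[C:1]1=[C:2](c2ccoc2)[CH2:9]C[CH2:8]1` is a cyclopentene whose ring double bond joins C1 and C2. C8 is the ring methylene carbon bonded to C1, C9 is the ring methylene carbon bonded to C2, and one further methylene group links C8 and C9. Of the two hydrogens on each of these carbons, H8 on C8 and H9 on C9 are the reacting pair. The C9-H9 and C8-H8 bonds break, and the new H9-H8 bond forms in dihydrogen. C2-C1 drops to a single bond. C9-C2 rises to a double bond, and C1-C8 rises to a double bond. The product `C[C:1]1=[CH:8]C[CH:9]=[C:2]1c1ccoc1` is a cyclopentadiene in which C8 and C9 each bear one hydrogen. Barriers from the reactant at its lowest located minimum, in electronic energy, in the gas phase, on geometries optimised at B3LYP-D3(BJ)/def2-SVP. -1.0 kcal/mol: by so much this step's barrier moves from M06-2X/def2-TZVP, 65.6 kcal/mol, to ωB97M-V/def2-TZVP, 64.6 kcal/mol. The median move among 266 steps of its class computed alike is -1.1 kcal/mol; eight of ten are found in the span from -1.7 kcal/mol to -0.9 kcal/mol: this step lies inside that span. On a next step computed alike the M06-2X/def2-TZVP barrier and the class's median together estimate the barrier that ωB97M-V/def2-TZVP would give, allowance 0.6 kcal/mol: no fewer than eight of ten counted steps lay within the allowance. Left as it stands, this step's 65.6 kcal/mol at M06-2X/def2-TZVP lies 1.0 kcal/mol from its barrier at ωB97M-V/def2-TZVP; the class's median added gives a sum of 64.5 kcal/mol, 0.1 kcal/mol away: within the allowance. The 266 steps counted include this step.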